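Question: for the fragmentation `C[C:6](C)([N:2]=O)[CH2:8][OH:3]>>C[C:6](C)=[CH2:8].O=[N:2][OH:3]`, how high is the barrier, how long are the breaking bonds at the saddle point, and where on the path does that saddle point lie?

On seeing the structures, the forecaster pictured a single event in a ring made of C6, N2, O3 and C8. It reasoned that the lone pair of the hydroxyl oxygen would attack the nitroso nitrogen, and that the released electrons would go into the link between the two carbons. The forecaster noted that the hydrogen on O3 would stay where it is. A ring of this kind with no hydrogen being passed along should, in the forecaster's view, find poor orbital support, so the barrier was expected to be high. Two things were thought to ease the cost. The forecaster argued that C6 would take on cationic character that its two methyl groups should stabilise, and that the bond from carbon to a nitroso group should be weak. It reasoned further that the nitroso nitrogen should accept the oxygen lone pair readily. The primary carbon-oxygen bond was expected to be the stronger of the two breaking bonds, so the forecaster guessed a longer stretch on the nitrogen side than on the oxygen side. The saddle point itself was expected to be central.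

Now the answer from the structures and the calculation. In `C[C:6](C)([N:2]=O)[CH2:8][OH:3]` the nitroso group sits on the carbon that bears two methyl groups, and the hydroxyl group sits on the neighbouring methylene carbon. To reach `C[C:6](C)=[CH2:8]` and `O=[N:2][OH:3]`, O3-N2 forms, C6-N2 breaks, C8-O3 breaks, and C6-C8 rises to a double bond. The reacting atoms form a ring of four atoms at the transition state.

Geometry comes before energy. The optimised structures have C6-N2 at 1.51 Å at the reactant end of the path and C6-N2 at 2.15 Å at the transition state. The forecast of 2.25 Å for C6-N2 came out 0.10 Å too long, which counts as a hit. The bond on the oxygen side starts with C8-O3 at 1.40 Å at the reactant end of the path, and the saddle point shows C8-O3 at 2.04 Å at the transition state. For this second stretch, the forecast of 1.95 Å for C8-O3 came out 0.09 Å too short, which counts as a hit. The closing contact is found as O3-N2 at 1.91 Å.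

How far have the bonds come? For what follows, charges are IAO charges and bond orders are Wiberg bond orders in the IAO basis, at B3LYP-D3(BJ)/def2-SVP. In the calculation O3-N2 stands at 45% of its change in bond order at the transition state, C6-N2 stands at 65% of its change in bond order and C8-O3 stands at 68% of its change in bond order. Across the set, the three forming and breaking bonds have made 59% of their change in bond order on average. The carbon-carbon link carries a bond order of 1.39 for C6-C8. Concerning the place of the saddle point on the path: the blind forecast that the transition state would be central holds: the saddle point is central.

What remains is the height. As a convention, the level is ωB97M-V/def2-TZVP//B3LYP-D3(BJ)/def2-SVP in the gas phase and the energies are given in electronic energy, unless something else is named; a barrier is counted from the minimum at the reactant end of the path. The products end of the step lies at a reaction energy in electronic energy between the minima at the two ends of the path at ωB97M-V/def2-TZVP//B3LYP-D3(BJ)/def2-SVP in the gas phase that comes to 15.1 kcal/mol. The climb itself is computed as a barrier in electronic energy above the minimum at the reactant end of the path at ωB97M-V/def2-TZVP//B3LYP-D3(BJ)/def2-SVP in the gas phase that comes to 68.6 kcal/mol. The blind forecast of 48.0 kcal/mol for the barrier in electronic energy above the minimum at the reactant end of the path at ωB97M-V/def2-TZVP//B3LYP-D3(BJ)/def2-SVP in the gas phase came out 20.6 kcal/mol too low.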